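The methoxy substrate `CO/[C:2]([CH3:4])=[CH:5]/[C:6](C)=[O:1]` and the phenyl substrate `C[C:6](=[O:1])/[CH:5]=[C:2](\[CH3:4])c1ccccc1` share one skeleton: the carbonyl carbon C6 bears O1 and a methyl group, and it is joined through C5 to the doubly bonded C2, which carries the methyl carbon C4. The two differ in the remaining substituent on C2: a methoxy group in one member, a phenyl ring in the other. The step as drawn for the methoxy member is `CO/[C:2]([CH3:4])=[CH:5]/[C:6](C)=[O:1]>>CO[C:2](=[CH2:4])/[CH:5]=[C:6](/C)[OH:1]`, and for the phenyl member it is `C[C:6](=[O:1])/[CH:5]=[C:2](/c1ccccc1)[CH3:4]>>C/[C:6]([OH:1])=[CH:5]/[C:2](c1ccccc1)=[CH2:4]`. H4 moves from C4 to O1: the H4-O1 bond forms and the H4-C4 bond breaks. C4-C2 and C5-C6 rise to double bonds, and C2-C5 and C6-O1 drop to single bonds. The varied group sits on C2, next to C4, the carbon that loses H4, and on an atom whose double bond moves from C5 to C4.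

From these structures alone, the forecaster reasoned that the methoxy oxygen would relay its lone pair through the double bond into the carbonyl, stabilising the starting material. It reasoned that much of this stabilisation would be lost in the product. The transition state should inherit a large share of that loss, which would raise the methoxy barrier. The forecaster judged the phenyl ring a weaker donor that would stay conjugated with the new diene. The penalty for reorganising the conjugated system should then be smaller for that member. The forecaster expected the phenyl member to have the lower barrier and guessed at the size of the gap.

The level is ωB97M-V/def2-TZVP//B3LYP-D3(BJ)/def2-SVP in the gas phase and the energies are given in electronic energy, unless something else is named; a barrier is counted from the reactant at its lowest located minimum. As for the order of the two members, the blind forecast that the phenyl member would have the lower barrier holds: the barrier in electronic energy above the reactant at its lowest located minimum at ωB97M-V/def2-TZVP//B3LYP-D3(BJ)/def2-SVP in the gas phase for the methoxy member, 29.7 kcal/mol, is higher than that for the phenyl member, 28.6 kcal/mol. In the calculation, the barrier in electronic energy above the reactant at its lowest located minimum at ωB97M-V/def2-TZVP//B3LYP-D3(BJ)/def2-SVP in the gas phase of the phenyl member lies 1.1 kcal/mol below that of the methoxy member. On the size of that gap, the blind forecast of 3.0 kcal/mol for the gap by which the phenyl member would lie below the other, both barriers taken in electronic energy above the reactant at its lowest located minimum at ωB97M-V/def2-TZVP//B3LYP-D3(BJ)/def2-SVP in the gas phase, came out 1.9 kcal/mol too large, which counts as a hit.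

The transition states come next, and the change made on C2 points to the carbon beside it. By bond order is meant the Wiberg bond order in the IAO basis, at B3LYP-D3(BJ)/def2-SVP. The bond to look at is H4-C4, the one on the carbon beside the varied group. There, H4-C4 at the transition state of the phenyl member, 1.39 Å, is shorter than that bond at the transition state of the methoxy member, 1.43 Å. The receiving end, H4-O1, comes next. The methoxy member has 1.21 Å for H4-O1 and 1.43 Å for H4-C4 at the transition state of the methoxy member, and the phenyl member has 1.24 Å for H4-O1 and 1.39 Å for H4-C4 at the transition state of the phenyl member. Taking in the oxygen side and the overall progress of the transfer, the two members are about the same in the H4-O1 distance, the mean share of their change in bond order that the two forming and breaking bonds have made and the synchronicity, all at the transition state. How the two bonds stand against each other within each member is the next question. H4-C4 and H4-O1 are about equally far along at the transition state of the methoxy member, and at the transition state of the phenyl member, H4-C4 and H4-O1 are about equally far along. Along the reaction path, the transition state is central in both members. At the end of the step, the reaction energy in electronic energy between the reactant and the product, each at its lowest located minimum at ωB97M-V/def2-TZVP//B3LYP-D3(BJ)/def2-SVP in the gas phase for the methoxy member, 10.3 kcal/mol, is higher than that for the phenyl member, 9.0 kcal/mol. A second pair of barriers completes the comparison: the barrier in electronic energy above the reactant at its lowest located minimum at B3LYP-D3(BJ)/def2-SVP in the gas phase for the phenyl member, 26.2 kcal/mol, is lower than that for the methoxy member, 27.3 kcal/mol.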